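On seeing the structures, the forecaster thought of a four-centre fragmentation. It reasoned that a closed ring of four reacting atoms would be a poor arrangement for exchanging bonds in one motion, and it therefore expected the barrier to stand above that of a comparable six-centre step. The forecaster argued that the hydroxyl group could help to push the amino nitrogen out, and that the amidine unit being made should be stabilised, so that the barrier would be brought down somewhat from its first estimate. For the geometry, the forecaster reasoned that both breaking bonds would be stretched well beyond ordinary single bonds, and it guessed that the carbon-nitrogen bond would be the one that gives more readily. With the breaking bonds expected to be advanced and the allene expected to be unfinished, the forecaster judged that the transition state would be central.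

What the drawn structures show is plain enough. The reactant is `[H]/N=[CH:6]\[C:1](=C)[C@@H:8](O)[NH2:5]`, in which C1 carries the imine carbon C6 and the carbon C8, and C8 carries both the hydroxyl group and the amino nitrogen N5. The products are `C=[C:1]=[CH:8]O` and `[H]/N=[CH:6]\[NH2:5]`. Between these pictures N5-C6 forms, C1-C6 breaks and C8-N5 breaks. The four atoms C1, C6, N5 and C8 make up the ring of the transition state.

The geometry comes before the energies. The calculation gives, for the saddle point, N5-C6 at 1.56 Å and C1-C6 at 1.61 Å and C8-N5 at 2.10 Å at the transition state. A word on definitions is needed here: bond orders are Wiberg bond orders in the IAO basis and charges are IAO charges, at B3LYP-D3(BJ)/def2-SVP on the data set's geometries. In these terms the calculation gives an N5-C6 bond order of 0.81 at the transition state and a C1-C6 bond order of 0.80, and for the two breaking bonds the bond order of C8-N5 at the transition state, 0.39, is smaller than that of C1-C6, 0.80. The bond between the two carbons that stay in the allene shows a C8-C1 bond order of 1.10 at the transition state. On how far each changing bond has come: N5-C6 has made 68% of its change in bond order, C1-C6 has made 21% of its change in bond order, and C8-N5 has made 61% of its change in bond order. On the carbon-carbon bond set against each of the others: at the transition state, C1-C6 is less advanced than N5-C6, and at the transition state, C1-C6 is less advanced than C8-N5. As an average, the three forming and breaking bonds have made 50% of their change in bond order on average at the transition state, and the calculation gives a synchronicity of 0.71 at the transition state. The charges at the two ends of the breaking carbon-nitrogen bond are a charge of 0.18 e on C8 at the transition state and a charge of -0.48 e on N5.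

The question of height remains, and it needs a convention: barriers are counted from the reactant as the data set optimised it on its own; unless something else is named they are given in electronic energy, in the gas phase, at B3LYP-D3/TZVP. The RGD1 data set gives the energies, at B3LYP-D3/TZVP; ours, on the set's geometries, are the bond orders and charges, at B3LYP-D3(BJ)/def2-SVP; the set assigned the saddle point to this reaction with a trained classifier, and it reports no path followed from it at a DFT level. The calculation gives a barrier in electronic energy at B3LYP-D3/TZVP in the gas phase (above the reactant as the data set optimised it on its own) that comes to 77.1 kcal/mol. For the balance of the two sides it gives a reaction energy in electronic energy at B3LYP-D3/TZVP in the gas phase (between the molecules of the two sides, each as the data set optimised it on its own) that comes to 33.0 kcal/mol. The back reaction has a reverse barrier of 44.0 kcal/mol in electronic energy at B3LYP-D3/TZVP in the gas phase (above the separate products, each as the data set optimised it on its own).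

The verdicts can now be taken item by item. On the barrier: the blind forecast of 48.0 kcal/mol for the barrier in electronic energy at B3LYP-D3/TZVP in the gas phase (above the reactant as the data set optimised it on its own) came out 29.1 kcal/mol too low. On the carbon-carbon bond: the blind forecast of 2.12 Å for C1-C6 at the transition state came out 0.51 Å too long. On the carbon-nitrogen bond that breaks: the forecast of 2.00 Å for C8-N5 came out 0.10 Å too short, which counts as a hit. On the position of the saddle point: the blind forecast that the transition state would be central holds: this is a central transition state.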